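Question: for the rearrangement `CC(N)[C:5]1([OH:9])[O:6][CH:2]1O>>CC(N)[C:5](=[O:6])[CH:2](O)[OH:9]`, what could be foreseen from the structures alone about the barrier and the transition state, and what does the calculation give?

The forecaster could see the two drawn structures, the list of bonds that change, the level of theory and the medium. It could see no energy, no length, no bond order and no charge from the calculation.

What the drawing shows is this. The reactant `CC(N)[C:5]1([OH:9])[O:6][CH:2]1O` holds a ring of three atoms, C2, C5 and O6. C5 also carries the hydroxyl oxygen O9, and C2 carries a hydroxyl group of its own. In the product `CC(N)[C:5](=[O:6])[CH:2](O)[OH:9]` the ring is gone. C2-O6 breaks, C5-O9 breaks, and C2-O9 forms. C5-O6 rises to a double bond. The hydroxyl group therefore stands on C2 in the product, which then bears two hydroxyl groups, and C5 is a carbonyl carbon. The four reacting atoms C2, C5, O6 and O9 make up a ring of four atoms at the transition state.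

The forecaster reasoned that three partial bonds would have to be carried at once. It pictured a C2 made electron poor by the stretching of C2-O6, and it pictured an O6 that would press toward double bonding with C5 and expel O9 toward C2. The forecaster argued that oxygen should be a reluctant migrating group. It thought that the hydroxyl group on C2 and the lone pairs of the ring oxygen would help. With no proton relay in the gas phase, the barrier was expected to be high without being prohibitive. For the geometry, the ring bond C2-O6 was expected to be considerably stretched, and C5-O9 was expected to be stretched somewhat less. The forecaster judged that the bonds would be roughly midway between made and unmade, and it concluded that the transition state should be central.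

Now the calculation, geometry before energy. The saddle point shows C5-O9 at 1.65 Å and C2-O6 at 2.22 Å and C2-O9 at 2.10 Å at the transition state. On the two breaking bonds: C2-O6 at the transition state, 2.22 Å, is longer than C5-O9, 1.65 Å. For what follows, the bond orders are of Wiberg's kind, in the IAO basis and the charges are IAO charges, at B3LYP-D3(BJ)/def2-SVP on the data set's geometries. The two breaking bonds come out with a bond order of 0.23 for C2-O6 at the transition state and a bond order of 0.58 for C5-O9. The forming bond has a bond order of 0.30 for C2-O9, and the carbonyl in the making has a bond order of 1.37 for C5-O6. On how far each breaking bond has come: C2-O6 has made 81% of its change in bond order, and C5-O9 has made 44% of its change in bond order. For the forming bond, C2-O9 has made 29% of its change in bond order. Over all of them, on average the three forming and breaking bonds stand at 51% of their change in bond order. The charges at the two carbons are C2 with a charge of 0.24 e and C5 with a charge of 0.38 e. The two oxygens appear as O6 with a charge of -0.59 e and O9 with a charge of -0.58 e.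

The remaining question is how high the saddle point stands. For the energies, the level is B3LYP-D3/TZVP in the gas phase and the energies are given in electronic energy, unless something else is named; a barrier is counted from the reactant as the data set optimised it on its own. The RGD1 data set reports no path followed from this saddle point at a DFT level; it assigned the saddle point to this reaction with a trained classifier; the energies, at B3LYP-D3/TZVP, are the set's own, and the bond orders and charges are ours, at B3LYP-D3(BJ)/def2-SVP on the set's geometries. The data set lists this step in the opposite direction: the side told here as the reactant is the one that it lists as the product, and the barrier told here is counted from the data set's own energies of the saddle point and of that side. The calculation gives a 42.3 kcal/mol barrier in electronic energy at B3LYP-D3/TZVP in the gas phase (above the reactant as the data set optimised it on its own). Between the two sides it gives a reaction energy in electronic energy at B3LYP-D3/TZVP in the gas phase (between the molecules of the two sides, each as the data set optimised it on its own) that comes to -21.7 kcal/mol. For the way back it gives a reverse barrier of 64.0 kcal/mol in electronic energy at B3LYP-D3/TZVP in the gas phase (above the product as the data set optimised it on its own).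

The verdicts come item by item. On the barrier: the blind forecast of 38.0 kcal/mol for the barrier in electronic energy at B3LYP-D3/TZVP in the gas phase (above the reactant as the data set optimised it on its own) was 4.3 kcal/mol too low. On the bond from C5 to the migrating oxygen: the blind forecast of 1.90 Å for C5-O9 at the transition state was 0.25 Å too long. On the ring bond: the forecast of 2.00 Å for C2-O6 was 0.22 Å too short. On the position of the transition state: the blind forecast that the transition state would be central holds: this is a central transition state.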